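Let us put the step on the board and look at it: `[CH2:1]=[NH+:9][CH2-:2].C[C:4]#[C:8]c1ncco1>>C[C:4]1=[C:8](c2ncco2)[CH2:2][NH:9][CH2:1]1`. On the left, C1 and C2 are bare methylene ends with no substituent at all, and N9 sits between them carrying one hydrogen. As drawn, N9 bears the formal positive charge and C2 the formal negative one. In the second reactant, C4 and C8 are joined by a triple bond. C4 carries a methyl group. C8 carries an oxazolyl ring, attached through the ring carbon that lies between the oxygen and the nitrogen. Two bonds must form, C1-C4 and C2-C8, and the new ring holds five atoms: C1, N9, C2, C8 and C4. C1-N9 drops to a single bond, and C4-C8 is drawn as a double bond in the product.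

The step drawn here, read from left to right, is a 1,3-dipolar cycloaddition of an azomethine ylide to an alkyne.

What would we say with only these drawings in hand? The forecaster reasoned that the unsubstituted ylide would be a highly reactive dipole. Bending the linear alkyne toward the geometry of the product should cost extra energy. The forecaster thought that the oxazolyl ring would pay back part of that cost. The forecaster concluded that the barrier should sit a little above that of an activated alkene. For the far end of the path, the forecaster reasoned that a ylide with no conjugating group would give up much energy in becoming two ordinary bonds. It also thought that an alkyne pi bond would be weaker than an alkene pi bond. The forecaster concluded that the reaction should release more energy than the same step onto an alkene would.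

Now we need numbers, and a convention for them: unless something else is named, an energy here is an electronic energy at ωB97M-V/def2-TZVP on geometries from B3LYP-D3(BJ)/def2-SVP in the gas phase and a barrier is counted from the complex of the two partners. How high is the saddle point? The calculation gives a barrier of 9.0 kcal/mol in electronic energy above the complex of the two partners at ωB97M-V/def2-TZVP//B3LYP-D3(BJ)/def2-SVP in the gas phase. On the height of that climb, the blind forecast of 8.0 kcal/mol for the barrier in electronic energy above the complex of the two partners at ωB97M-V/def2-TZVP//B3LYP-D3(BJ)/def2-SVP in the gas phase was 1.0 kcal/mol too low, which counts as a hit.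

What happens when we change the level of theory? Keeping the structures of the saddle point and of the minima on both sides as B3LYP-D3(BJ)/def2-SVP gave them, the barrier in electronic energy above the complex of the two partners in the gas phase is 9.9 kcal/mol at B3LYP-D3(BJ)/def2-SVP, 7.3 kcal/mol at M06-2X/6-31G(d), 7.9 kcal/mol at PBE0-D3(BJ)/def2-TZVP, 10.8 kcal/mol at ωB97X-D/def2-TZVP and 9.0 kcal/mol at ωB97M-V/def2-TZVP.

Beside that list we write the differences, each taken against the level that made the geometries. To begin, from B3LYP-D3(BJ)/def2-SVP to M06-2X/6-31G(d)//B3LYP-D3(BJ)/def2-SVP the barrier, counted from the complex of the two partners, falls by 2.6 kcal/mol; both barriers are in electronic energy in the gas phase. Next, from B3LYP-D3(BJ)/def2-SVP to PBE0-D3(BJ)/def2-TZVP//B3LYP-D3(BJ)/def2-SVP the barrier, counted from the complex of the two partners, falls by 2.0 kcal/mol; both barriers are in electronic energy in the gas phase. Finally, from B3LYP-D3(BJ)/def2-SVP to ωB97X-D/def2-TZVP//B3LYP-D3(BJ)/def2-SVP the barrier, counted from the complex of the two partners, moves by 0.9 kcal/mol: the two values count as about the same; both barriers are in electronic energy in the gas phase.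

Where does the step lead? The step shows a reaction energy that comes to -74.1 kcal/mol in electronic energy between the minima at the two ends of the path at B3LYP-D3(BJ)/def2-SVP in the gas phase. It also shows a reaction energy that comes to -81.9 kcal/mol in electronic energy between the minima at the two ends of the path at ωB97M-V/def2-TZVP//B3LYP-D3(BJ)/def2-SVP in the gas phase. The blind forecast of -72.0 kcal/mol for the reaction energy in electronic energy between the minima at the two ends of the path at ωB97M-V/def2-TZVP//B3LYP-D3(BJ)/def2-SVP in the gas phase was 9.9 kcal/mol too high.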